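A: Start with what the forecaster could see. It had the two drawn structures, `C1N[C@H]1[C@H:9]1C[NH:3]1` and `C1[NH2+][C-]1[C@H]1CN1`, the list of bonds that change, and the level and medium of the question. It had no energy, no distance and no charge from any calculation.

B: And what do the drawings show?

A: Two three-membered rings, each with one nitrogen, joined through their ring carbons. In one of them H9 sits on C9, and C9 is bonded directly to N3. C9-H9 breaks and N3-H9 forms. In the product C9 carries a formal negative charge and N3 a formal positive one. With labels the step is `C1N[C@H]1[C@H:9]1C[NH:3]1>>C1N[C@H]1[C-:9]1C[NH2+:3]1`. The three reacting atoms make a ring of three.

B: How did the forecaster get from there to a barrier?

A: The forecaster reasoned that the two charges would have few neighbours to lean on. It thought that a charge-separated product in this medium should lie high above the neutral ring. It expected the bridging triangle to cost energy on top of that, and it guessed a barrier somewhat above the energy of the product.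

B: And the place of the saddle point?

A: The forecaster concluded that a costly step like this should have a transition state close to the product. It pictured H9 held in a tight triangle, because C9 and N3 would stay bonded and close. From the product-like position it expected C9-H9 to be clearly stretched, and it expected N3-H9 to be already fairly short.

B: Then the geometry. Where does H9 start, and where does it finish?

A: The calculation gives C9-H9 measuring 1.10 Å at the reactant end of the path, and N3-H9 measuring 1.02 Å at the product end of the path. In between, the saddle point has N3-H9 at 1.19 Å and C9-H9 at 1.37 Å at the transition state. It carries a single imaginary frequency of 1314i cm-1.

B: Which stretch carries that mode?

A: In the calculation, of the stretching of the two forming and breaking bonds in the imaginary mode, C9-H9 makes up 58%, and of the stretching of the two forming and breaking bonds in the imaginary mode, N3-H9 makes up 42%. As for the course of the path, along the path the bonds change in one stage.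

B: How far have the bonds changed at that point? Say what you count in.

A: A word on definitions: charges are IAO charges and bond orders are Wiberg bond orders in the IAO basis, at B3LYP-D3(BJ)/def2-SVP. The calculation gives a bond order of 0.51 for N3-H9 at the transition state and a bond order of 0.39 for C9-H9. By that count the two forming and breaking bonds have made 57% of their change in bond order on average.

B: Does the charge on the carbon show yet?

A: The calculation starts from a charge of -0.03 e on C9 at the reactant end of the path and finds a charge of -0.23 e on C9 at the transition state. For the hydrogen it gives a charge of 0.13 e on H9 at the reactant end of the path and then a charge of 0.26 e on H9 at the transition state. The nitrogen has a charge of -0.42 e on N3 at the reactant end of the path and a charge of -0.40 e on N3 at the transition state.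

B: Now the energies. Under which convention?

A: The convention is this: unless something else is named, an energy here is an electronic energy at ωB97M-V/def2-TZVP on geometries from B3LYP-D3(BJ)/def2-SVP in the gas phase, and a barrier is counted from the minimum at the reactant end of the path. The calculation gives a reaction energy of 46.9 kcal/mol in electronic energy between the minima at the two ends of the path at ωB97M-V/def2-TZVP//B3LYP-D3(BJ)/def2-SVP in the gas phase.

B: And the height of the saddle point?

A: According to the calculation, on this one geometry the barrier in electronic energy above the minimum at the reactant end of the path in the gas phase comes to 65.1 kcal/mol at B3LYP-D3(BJ)/def2-SVP, 67.0 kcal/mol at M06-2X/def2-TZVP and 64.9 kcal/mol at ωB97M-V/def2-TZVP.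

B: Take the guesses one at a time, then. The barrier.

A: On the barrier, the blind forecast of 67.0 kcal/mol for the barrier in electronic energy above the minimum at the reactant end of the path at ωB97M-V/def2-TZVP//B3LYP-D3(BJ)/def2-SVP in the gas phase came out 2.1 kcal/mol too high.

B: The forming bond?

A: For that distance, the blind forecast of 1.25 Å for N3-H9 at the transition state came out 0.06 Å too long, which counts as a hit.

B: The breaking bond?

A: There, the forecast of 1.40 Å for C9-H9 came out 0.03 Å too long, which counts as a hit.

B: And the position of the saddle point along the path?

A: On that point, the blind forecast that the transition state would be late does not hold: the saddle point is central.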